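The reaction as drawn is `[CH2:4]=[N+:6]=[N-:1].CSC1=CC(=O)[CH:8]=[CH:5]C1=O>>CSC1=CC(=O)[C@@H:8]2[N:1]=[N:6][CH2:4][C@@H:5]2C1=O`. In the diazo partner, the methylene carbon C4 carries two hydrogens and is bonded to N6, which bears the formal positive charge, while the terminal N1 bears the formal negative charge. In the ring partner, C5 and C8 are joined by a double bond; each carries one hydrogen and each is bonded to a carbonyl carbon. The methylthio group stands on the ring carbon next to the carbonyl carbon bonded to C5. As drawn, from left to right, this step is a 1,3-dipolar cycloaddition of a diazo compound to an alkene. C4-C5 and N1-C8 form, and a five-membered ring of C4, C5, C8, N1 and N6 closes in the product. C4-N6 drops to a single bond, and so does C5-C8.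

How high is the saddle point between these structures? In which kind of energy is that height quoted, and from which zero? Throughout, unless something else is named, an energy here is an electronic energy at ωB97M-V/def2-TZVP on geometries from B3LYP-D3(BJ)/def2-SVP in the gas phase and a barrier is counted from the separated molecules. The calculation gives a barrier of 9.1 kcal/mol at ωB97M-V/def2-TZVP//B3LYP-D3(BJ)/def2-SVP in the gas phase, in electronic energy, above the separated molecules. With zero-point energy the step has a barrier of 11.0 kcal/mol at ωB97M-V/def2-TZVP//B3LYP-D3(BJ)/def2-SVP in the gas phase, in electronic energy with zero-point energy, above the separated molecules. Enthalpy places the saddle point at a barrier of 10.2 kcal/mol at ωB97M-V/def2-TZVP//B3LYP-D3(BJ)/def2-SVP in the gas phase, in enthalpy, above the separated molecules. The free energy of activation is the free-energy difference between the transition state and the chosen starting point, and it is the quantity that enters a rate constant. The harmonic treatment yields a barrier of 22.7 kcal/mol at ωB97M-V/def2-TZVP//B3LYP-D3(BJ)/def2-SVP in the gas phase, in free energy (harmonic, 1 atm), above the separated molecules. The treatment of low modes yields a barrier of 23.1 kcal/mol at ωB97M-V/def2-TZVP//B3LYP-D3(BJ)/def2-SVP in the gas phase, in free energy (low modes after Grimme, 1 atm), above the separated molecules. A change of standard state gives a barrier of 21.2 kcal/mol at ωB97M-V/def2-TZVP//B3LYP-D3(BJ)/def2-SVP in the gas phase, in free energy (low modes after Grimme, 1 M), above the separated molecules, and for harmonic modes a barrier of 20.8 kcal/mol at ωB97M-V/def2-TZVP//B3LYP-D3(BJ)/def2-SVP in the gas phase, in free energy (harmonic, 1 M), above the separated molecules.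

Does the count start from the separated molecules, or from the complex that the two partners form, the minimum at the reactant end of the path? From that minimum the calculation places the same saddle point at a barrier of 14.1 kcal/mol at ωB97M-V/def2-TZVP//B3LYP-D3(BJ)/def2-SVP in the gas phase, in electronic energy, above the complex of the two partners. The free energy on this zero comes to a barrier of 16.2 kcal/mol at ωB97M-V/def2-TZVP//B3LYP-D3(BJ)/def2-SVP in the gas phase, in free energy (low modes after Grimme, 1 atm), above the complex of the two partners. Counted from the complex of the two partners the barrier in electronic energy at B3LYP-D3(BJ)/def2-SVP in the gas phase is 7.2 kcal/mol higher than counted from the separated molecules. The depth of the complex is no sharp number here: in a double-zeta basis close partners borrow each other's basis functions, and that lowers both the complex and the transition state by a few kcal/mol against the separated molecules.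

Where does the step lead? The path ends at `CSC1=CC(=O)[C@@H]2N=NC[C@@H]2C1=O`. The step has a reaction energy of -18.5 kcal/mol at B3LYP-D3(BJ)/def2-SVP in the gas phase, in electronic energy, between the minima at the two ends of the path. The step also has a reaction energy of -27.0 kcal/mol at ωB97M-V/def2-TZVP//B3LYP-D3(BJ)/def2-SVP in the gas phase, in electronic energy, between the minima at the two ends of the path.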